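Bonds made and broken, read off `C1COC(C/[C:8](=[O+:5]/[O-:2])[CH2:9]C2OCCO2)O1>>C1COC(C/[C:8]([O:5][OH:2])=[CH:9]\C2OCCO2)O1`: H9-O2 forms, H9-C9 breaks. The step drawn here, read from left to right, is a 1,4-shift of a hydrogen from the syn alkyl group of a carbonyl oxide to its end oxygen.

The reactant `[O-:2][O+:5]=[C:8](CC1OCCO1)[CH2:9]C1OCCO1` is a carbonyl oxide with C8 as its carbon. C8 carries O5 by a double bond, and O5 is joined to the end oxygen O2 by a single bond. As drawn, O5 bears the formal plus charge and O2 the formal minus charge. The two other substituents on C8 are both carbon groups. One is a methylene carrying a five-membered ring of three carbons and two oxygens, attached through the ring carbon that lies between the two oxygens. The other is C9, also a methylene, and it carries the same kind of ring, attached in the same way. C9 is the carbon that gives up a hydrogen, and of its two hydrogens H9 is the one that moves to O2. The chain linking H9 to O2 runs through C9, C8 and O5.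

The product `[OH:2][O:5]/[C:8](=[CH:9]/C1OCCO1)CC1OCCO1` is a neutral hydroperoxide, with both formal charges gone and the former H9 now on O2. C9-C8 rises to a double bond, and C8-O5 drops to a single bond. C9 now bears one hydrogen.

The geometries come from B3LYP-D3(BJ)/def2-SVP; the barriers, electronic energies in the gas phase, count from the reactant at its lowest located minimum. Between B3LYP/def2-SVP and B3LYP-D3(BJ)/def2-SVP this step's barrier moves by +1.0 kcal/mol: from 14.8 kcal/mol to 15.8 kcal/mol. Among the 52 steps of its class computed alike the median move is +0.2 kcal/mol; between -0.6 kcal/mol and +1.9 kcal/mol lie eight of ten: this step lies inside that span. The class's median move is small, +0.2 kcal/mol, so it is the allowance that counts; the barrier at B3LYP-D3(BJ)/def2-SVP of a next step computed alike is estimated by its barrier at B3LYP/def2-SVP with the class's median added, give or take 1.7 kcal/mol: it held in eight of ten or more of these steps. This step's own barriers, 14.8 kcal/mol at B3LYP/def2-SVP and 15.8 kcal/mol at B3LYP-D3(BJ)/def2-SVP, differ by 1.0 kcal/mol; the sum with the median, 15.0 kcal/mol, is 0.8 kcal/mol off, within the allowance. The 52 steps counted include this step.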